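`NCc1sc(cn1)[C@@]12[C@H](C2)[C@@H](CC1)N(CC[CH2:9][N:3]1[CH2:5][C@@H:8]([CH3:10])[NH:7][CH2:4][C@@H:6]1[CH3:2])C(Nc1cc(c(cc1)F)C(F)(F)F)=O`

The molecule is built from a thiazole, a cyclopentane fused to a cyclopropane, a benzene ring and a piperazine. The thiazole carries an aminomethyl group and is bonded directly to a fusion carbon of the bicycle. The cyclopentane carbon next to the other fusion carbon bears a urea nitrogen. That nitrogen also carries a propane chain ending at C9, which joins the piperazine at N3, and the far urea nitrogen bears the benzene ring, substituted with fluorine and a trifluoromethyl group. The full structure is `NCc1sc(cn1)[C@@]12[C@H](C2)[C@@H](CC1)N(CC[CH2:9][N:3]1[CH2:5][C@@H:8]([CH3:10])[NH:7][CH2:4][C@@H:6]1[CH3:2])C(Nc1cc(c(cc1)F)C(F)(F)F)=O`. The moving part is the ring walk C8-C5-N3-C6-C4-N7, and the bond between N7 and C8 completes the piperazine. Of the ring nitrogens, N3 carries the chain and N7 carries H7. What happens here is a piperazine ring passing out of its chair. C10 on C8 is equatorial, C9 on N3 is axial, C2 on C6 is equatorial and H7 on N7 is axial in the starting chair. Whether this chair is the lower of the two was not computed. Behind the energies and coordinates stands the neural network potential OrbMol v2.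

The forecaster read the piperazine as carrying methyl groups on C8 and C6, across the ring from each other, and judged that both could lie equatorial in the starting chair with little strain, while the axial H7 on N7 cost almost nothing. The forecaster took the one strained feature to be the long chain through C9, axial on N3, with its syn-axial contacts to ring hydrogens, though an equatorial chain would have been crowded against the methyl on C6, which made the axial site less costly than usual. That chair, the forecaster concluded, already stood slightly raised, which should trim both the barrier and the end energy. Leaving the chair demanded eclipsing around ring bonds, and the forecaster thought that carbon-nitrogen bonds and pyramidal nitrogens would twist more readily than an all-carbon ring, with the methyl on C6, beside the substituted N3, adding a little resistance. The forecaster therefore placed the barrier a little below that of the parent ring. In the twist-boat the forecaster saw the two methyls staying roughly pseudo-equatorial and the chain on N3 swinging outward, free of its axial contacts, at some cost from the two nitrogen lone pairs meeting across the ring. The forecaster held the distant urea and the thiazole-bearing bicycle to be passive and set the end some way above the start.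

The calculation comes next. The potential mimics ωB97M-V/def2-TZVPD. The two minima are a chair and a twist-boat. The ring's puckering amplitude goes from 0.53 Å in the chair to 0.61 Å at the top of the barrier and to 0.77 Å in the twist-boat. The total of the bond angles around N7 is about 330° in the chair, 339° at the top of the barrier and about 330° in the twist-boat. Barriers start from the starting form, as gas-phase electronic energy, unless said otherwise. The path out of the chair crosses a 7.2 kcal/mol barrier in electronic energy and a barrier of 7.1 kcal/mol in free energy at 298 K, low modes treated after Grimme. One initial conformer underlies the barrier. The guess for the barrier in electronic energy, 9.5 kcal/mol, lay 2.3 kcal/mol too high. The twist-boat sits behind a barrier of 2.3 kcal/mol in electronic energy for the way back. The end lies 4.9 kcal/mol above the start in electronic energy. In free energy at 298 K, the end minus the start is 5.5 kcal/mol. On the end minus the start in electronic energy the forecaster offered 4.5 kcal/mol, which is 0.4 kcal/mol too low. This is the first leg of a ring inversion; the way on to the other chair was not computed.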